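In the reaction `C=[CH:3][NH:6]/[CH:4]=[N:2]/C>>[H]/[N:6]=[CH:4]/[N:2](C)[CH:3]=C`, a vinyl group sits on N6 and a methyl group on N2, and the two nitrogens flank C4, which carries one hydrogen. A carbon-nitrogen bond forms, a carbon-nitrogen bond breaks, a carbon-nitrogen single bond becomes a double bond and a carbon-nitrogen double bond becomes a single bond: this step and the other members of its class, steps that start from one molecule, taken from a public data set and computed anew, share this pattern of bonds. In the steps of one class the same bonds change and the same ones share an atom; the members have at most 9 non-hydrogen atoms. The reactant is an amidine: as drawn, C4 is joined to N6 by a single bond and to N2 by a double bond, and N6 carries one hydrogen. C3 is the vinyl carbon attached to N6; it bears one hydrogen, and its double bond runs to a terminal methylene carbon that has no label. The vinyl group changes nitrogen, with C3 as the atom at which the old and the new bond meet: N6-C3 breaks and C3-N2 forms. In the same step, N6-C4 rises to a double bond and C4-N2 drops to a single bond. At the saddle point, C3, N6, C4 and N2 form a ring of four atoms. In the product, N2 bears the methyl group, the vinyl group and C4, each by a single bond, and N6 is an imine nitrogen that bears one hydrogen and is doubly bonded to C4. In this class one molecule passes through the saddle point; its barriers here are measured from the minimum at the reactant end of the path, at B3LYP-D3(BJ)/def2-SVP, gas phase, on that level's own geometries and harmonic frequencies. Zero-point energy is what a molecule's vibrations keep at absolute zero; a barrier takes in its change from starting point to saddle point. This step's barrier goes from 63.3 kcal/mol in electronic energy to 60.6 kcal/mol with zero-point energy: by -2.7 kcal/mol. Counted over 76 of the class's steps, the correction has a median of -2.2 kcal/mol; the middle four fifths reach from -3.1 kcal/mol to -1.5 kcal/mol; the step told here lies inside that range. An estimate for a further step of the class: its electronic barrier with 2.2 kcal/mol taken off, give or take 0.9 kcal/mol; at least four counted steps in five bear that out. For this step the median correction gives 61.1 kcal/mol, the computed barrier 60.6 kcal/mol: a gap of 0.5 kcal/mol, inside the margin.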